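In `CC[CH:2]=[C:1]=O.CO[CH:4]=[C:6]=O>>CC[C@@H:2]1[C:1](=O)[C@@H:4](OC)[C:6]1=O`, an ethyl group sits on C2 of one reactant and a methoxy group on C4 of the other, and one hydrogen completes each of these two carbons. The step drawn here, read from left to right, is a [2+2] cycloaddition of two ketenes to a cyclobutane-1,3-dione. The ethyl-bearing reactant, `CC[CH:2]=[C:1]=O`, is ethylketene, in which C1 is the carbonyl carbon and C2 is joined to it by a double bond. The methoxy-bearing reactant, `CO[CH:4]=[C:6]=O`, is methoxyketene, in which C6 is the carbonyl carbon and C4 is joined to it by a double bond. The product, `CC[C@H:2]1[C:6](=O)[C@H:4](OC)[C:1]1=O`, is a single molecule built on a four-membered carbon ring. That ring runs C2, C1, C4, C6, so the carbonyl carbons C1 and C6 stand opposite each other, and the ethyl-bearing C2 stands opposite the methoxy-bearing C4. Two bonds are new on the product side. C2-C6 joins the ethyl-bearing carbon of one reactant to the carbonyl carbon of the other, and C1-C4 joins the carbonyl carbon of the ethyl-bearing reactant to the methoxy-bearing carbon. C2-C1 drops to a single bond, and C4-C6 drops to a single bond. C2 and C4 are drawn with a defined configuration in the product, so the drawing specifies two stereocentres where the reactants have none. The geometries, the harmonic frequencies and the energies all come from one level, B3LYP-D3(BJ)/def2-SVP in the gas phase; throughout this class two molecules become one; both reaction energies are differences between the separate, relaxed molecules of the two sides, product side less reactant side. The correction of this step is +3.8 kcal/mol: its reaction energy is -35.1 kcal/mol in electronic energy and -31.3 kcal/mol with zero-point energy. Every vibration keeps some energy even at absolute zero, its zero-point energy; where two molecules join, part of their translation and rotation turns into new vibrations, which add to the product side's zero-point energy. Leaving the class aside and counting all 22,029 computed steps in which two molecules become one, none larger than 28 non-hydrogen atoms, the middle one of the corrections is +4.5 kcal/mol; four in five stay between +3.4 kcal/mol and +5.6 kcal/mol; so a step of no known class is estimated by its electronic reaction energy plus 4.5 kcal/mol, with 1.1 kcal/mol as the margin. That count is mostly of cycloadditions, though, and a whole class of any kind can lie outside its margin. Within the class, over 52 counted steps, the correction has its median at +3.4 kcal/mol; +3.2 kcal/mol to +3.7 kcal/mol holds four of five; this step's own correction lies over that range. The reaction energy with zero-point energy of a further step of this class is estimated by its electronic reaction energy plus 3.4 kcal/mol, the margin being 0.3 kcal/mol (how far that range reaches from its median); the margins told here describe the correction's spread, not the reaction energy's accuracy. For this step the coarser estimate is -30.6 kcal/mol, the computed value -31.3 kcal/mol: 0.7 kcal/mol away, inside the coarser rule's margin of 1.1 kcal/mol. With the class's median instead, -35.1 kcal/mol plus 3.4 kcal/mol makes -31.7 kcal/mol, 0.4 kcal/mol away from the computed -31.3 kcal/mol, outside the class's margin of 0.3 kcal/mol; here the class's rule comes nearer.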